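`N#CC[CH:4]=[CH2:1].C1CCC([C:3](=[O:2])[O:8][OH:9])C1`

Read off the drawn structures, the alkene has two distinct ends: C1 is a bare methylene end, and C4 carries the methylene that leads to the cyano group. On the peracid, C3 bears the cyclopentyl ring, the carbonyl oxygen O2 and the peroxide oxygen O8. O8 is joined to O9, which holds H9.

The reaction as drawn is `N#CC[CH:4]=[CH2:1].C1CCC([C:3](=[O:2])[O:8][OH:9])C1>>N#CC[C@@H:4]1[CH2:1][O:9]1.C1CCC([C:3]([OH:2])=[O:8])C1`.

The step drawn here, read from left to right, is an epoxidation of an alkene by a peracid (the Prilezhaev reaction).

C1-O9, C4-O9 and H9-O2 form, while O9-O8 and O9-H9 break. In the same step, C1-C4 and C3-O2 each drop to a single bond and O8-C3 rises to a double bond.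

The forecaster reasoned that the cyano group should draw electron density from the double bond through the methylene. That pull was expected to raise the barrier above that of a simple terminal alkene. The forecaster judged the cyclopentyl group a neutral spectator. The forecaster argued that O9 must be pulled away from O8 for the new carbon-oxygen bonds to form. O9-O8 should then be stretched at the transition state, while H9 would stay on O9. The proton was expected to move to O2 only once the peroxide bond had given way. The transition state should be central. The forecaster concluded that the proton transfer would be a distinct later phase, and that the path would run in two stages through one transition state.

For the calculation that follows, energies are given in electronic energy at B3LYP-D3(BJ)/def2-SVP in the gas phase and a barrier is counted from the complex of the two partners, unless something else is named. The charges are IAO charges and the bond orders are of Wiberg's kind, in the IAO basis.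

Where does the transition state lie? 45% of the stretch of the path in which the bonds change lies before the transition state.

How high is the barrier? For this step the calculation yields a barrier of 31.9 kcal/mol in electronic energy above the complex of the two partners at ωB97M-V/def2-TZVP//B3LYP-D3(BJ)/def2-SVP in the gas phase. Beside that figure stands a barrier of 22.2 kcal/mol in electronic energy above the complex of the two partners at B3LYP-D3(BJ)/def2-SVP in the gas phase. The blind forecast of 18.0 kcal/mol for the barrier in electronic energy above the complex of the two partners at B3LYP-D3(BJ)/def2-SVP in the gas phase was 4.2 kcal/mol too low.

The atoms to watch are O9 and its partners C1, C4, O8 and H9. 50% into the stretch of the path in which the bonds change, the electronic energy at B3LYP-D3(BJ)/def2-SVP in the gas phase stands at 22.1 kcal/mol above the complex of the two partners; C1-O9 is 2.09 Å long (bond order 0.36), C4-O9 is 1.90 Å long (0.42), H9-O2 is 1.53 Å long (0.20), O9-H9 is 1.03 Å long (0.66), O9-O8 is 1.90 Å long (0.44). On the position of the saddle point, the blind forecast that the transition state would be central does not hold: the several forming and breaking bonds have made 31% of their change in bond order at the transition state, on average: by that measure (under 40% early, over 60% late) it is early; where it lies on the way, in per cent of the stretch, is another measure. At the transition state, H9-O2 is less advanced than O9-O8, and C4-O9 is further along than O9-H9 at the transition state.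

Do the bonds change together or one after the other? The blind forecast that the path would run in two stages does not hold: along the path the bonds change in one stage. Concerning the sequence of O9-O8 and H9-O2, the forecast that O9-O8 would change before H9-O2 along the path holds: along the path O9-O8 changes before H9-O2. O9-O8 has made half of its change by 46% of the stretch of the path in which the bonds change, and H9-O2 has made half of its change by 77% of that stretch. For H9 between O9 and O2, along the path H9-O2 and O9-H9 change together.

The remaining point to look at concerns O9 and H9. 100% into the stretch of the path in which the bonds change, the electronic energy at B3LYP-D3(BJ)/def2-SVP in the gas phase stands at 25.0 kcal/mol below the complex of the two partners; C1-O9 is 1.66 Å long (bond order 0.86), C4-O9 is 1.48 Å long (0.91), H9-O2 is 1.00 Å long (0.70), O9-H9 is 1.58 Å long (0.16), O9-O8 is 2.30 Å long (0.03).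

The path goes on beyond the point at 100% of that stretch: the energy there is still 28.0 kcal/mol above the minimum at the product end of the path. The calculation gives a reaction energy of -53.0 kcal/mol in electronic energy between the minima at the two ends of the path at B3LYP-D3(BJ)/def2-SVP in the gas phase.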